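`CC(C)(C)[CH:1]=[N+:5]=[N-:3].c1coc([C:7]#[CH:9])n1`

On the diazo side of all four members, the carbon C1 carries a tert-butyl group and one hydrogen, N5 stands in the middle of the chain, and the terminal nitrogen N3 carries no group at all. On the alkyne side, the terminal carbon C9 carries a hydrogen and the inner carbon C7 carries the group that varies. The oxazol-2-yl member is drawn in full as `CC(C)(C)[CH:1]=[N+:5]=[N-:3].c1coc([C:7]#[CH:9])n1>>CC(C)(C)[C@H:1]1[N:5]=[N:3][CH:9]=[C:7]1c1ncco1`. The diazo partner `CC(C)(C)[CH:1]=[N+:5]=[N-:3]` is the same throughout, and the alkyne `[CH:9]#[C:7]c1ncco1` gives way to `[CH:9]#[C:7]c1ccncc1`, `[CH:9]#[C:7]c1ccco1` and `[CH:9]#[C:7]C1OCCO1` in the other three members. Two bonds form, C1-C7 and N3-C9, and they close one new ring made of C1, N5, N3, C9 and C7. In the product C1-N5 drops to a single bond and the triple bond C7-C9 is drawn as a double bond. At the transition state the reacting atoms form a ring of five atoms in every member.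

Each varied group is joined through one of its ring carbons to C7, the carbon that takes up the new bond to C1. Three of the groups are unsaturated rings, and their attachment carbon is drawn with a ring double bond, so the triple bond stands next to a double bond. The oxazol-2-yl and 2-furyl groups are rings of five atoms, and the 4-pyridyl group is a ring of six. In the oxazol-2-yl group the attachment carbon lies between a ring nitrogen and a ring oxygen. In the 2-furyl group it has the ring oxygen on one side, and in the 4-pyridyl group the ring nitrogen lies opposite it. The 1,3-dioxolan-2-yl group stands apart as a saturated ring of five atoms, and its attachment carbon carries two oxygen atoms and one hydrogen. Read this way, an oxygen stands directly on the attachment carbon in three members, and the 4-pyridyl member has none there.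

From these structures one would expect the alkyl-substituted diazo partner to react through its occupied orbital. The forecaster reasoned that the barrier would fall as the empty orbital of the alkyne dropped, and that it would rise where a group pushed electron density into the triple bond or offered no conjugation. The forecaster judged that the saturated 1,3-dioxolan-2-yl group could not conjugate with the alkyne and would pull only weakly through its bonds. That member should therefore give the highest barrier. The forecaster thought that the oxygen lone pair of the 2-furyl ring would raise the empty orbital of the alkyne, and that this member should sit above the two rings with nitrogen. The oxazol-2-yl ring was thought to be small and electron-poor at its attachment carbon, and it should lower the barrier. The forecaster argued that the 4-pyridyl ring would be the strongest conjugating acceptor of the set. The forecaster expected that the barriers would climb from the 4-pyridyl member through the oxazol-2-yl member and the 2-furyl member to the 1,3-dioxolan-2-yl member.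

Energies enter here, and unless the sentence names something else, read every energy as electronic energy at ωB97M-V/def2-TZVP on geometries from B3LYP-D3(BJ)/def2-SVP in the gas phase and every barrier as measured from the complex of the two partners. On the sequence of the four barriers, the blind forecast that the barriers would rise in the order the 4-pyridyl member, the oxazol-2-yl member, the 2-furyl member and the 1,3-dioxolan-2-yl member does not hold: in rising order of the barrier in electronic energy above the complex of the two partners at ωB97M-V/def2-TZVP//B3LYP-D3(BJ)/def2-SVP in the gas phase: the oxazol-2-yl member, 15.5 kcal/mol; the 1,3-dioxolan-2-yl member, 16.8 kcal/mol, and the 2-furyl member, 16.8 kcal/mol, about the same; the 4-pyridyl member, 18.2 kcal/mol. The spread comes out as a range of 2.7 kcal/mol between the lowest and the highest value of the barrier in electronic energy above the complex of the two partners at ωB97M-V/def2-TZVP//B3LYP-D3(BJ)/def2-SVP in the gas phase in the series. Beside it stands a range of 2.1 kcal/mol between the lowest and the highest value of the barrier in electronic energy above the complex of the two partners at B3LYP-D3(BJ)/def2-SVP in the gas phase in the series.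

Now the reaction energies. In rising order of the reaction energy in electronic energy between the minima at the two ends of the path at ωB97M-V/def2-TZVP//B3LYP-D3(BJ)/def2-SVP in the gas phase: the oxazol-2-yl member, -56.6 kcal/mol, and the 1,3-dioxolan-2-yl member, -56.5 kcal/mol, about the same; the 2-furyl member, -55.1 kcal/mol; the 4-pyridyl member, -53.2 kcal/mol. Does the reaction energy go along with the barrier here? Among the four members, in every pair that differs in both, the lower barrier in electronic energy above the complex of the two partners at ωB97M-V/def2-TZVP//B3LYP-D3(BJ)/def2-SVP in the gas phase goes with the lower reaction energy between the minima at the two ends of the path; in one further pair the barrier differs though the reaction energy does not.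

The next quantity is a distance, the gap between N3 and C9 at the transition state. The optimised structures have N3-C9 at 2.30 Å at the transition state of the oxazol-2-yl member and N3-C9 at 2.28 Å at the transition state of the 1,3-dioxolan-2-yl member. The other two members show N3-C9 at 2.25 Å at the transition state of the 2-furyl member and N3-C9 at 2.19 Å at the transition state of the 4-pyridyl member. Does the N3-C9 distance at the transition state go along with the barrier? Among the four members, in every pair that differs in both, the lower barrier in electronic energy above the complex of the two partners at ωB97M-V/def2-TZVP//B3LYP-D3(BJ)/def2-SVP in the gas phase goes with the longer N3-C9 distance at the transition state; in one further pair the barrier differs though that distance does not.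

For the quantities that remain, the charges are IAO charges and the bond orders are of Wiberg's kind, in the IAO basis, at B3LYP-D3(BJ)/def2-SVP. The transition state is early in all four members. The two forming bonds can be traced member by member from here. C1-C7 has made 28% of its change in bond order at the transition state of the oxazol-2-yl member, and N3-C9 has made 23% of its change in bond order. C1-C7 has made 28% of its change in bond order at the transition state of the 2-furyl member, and N3-C9 has made 24% of its change in bond order. C1-C7 has made 29% of its change in bond order at the transition state of the 1,3-dioxolan-2-yl member, and N3-C9 has made 23% of its change in bond order. C1-C7 has made 27% of its change in bond order at the transition state of the 4-pyridyl member, and N3-C9 has made 27% of its change in bond order. At the transition state of the 4-pyridyl member, N3-C9 and C1-C7 are about equally far along.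

The charges on the two alkyne carbons complete the comparison of the members. The oxazol-2-yl structure carries C7 with a charge of -0.10 e at the transition state of the oxazol-2-yl member and C9 with a charge of -0.21 e. The 2-furyl structure has C7 with a charge of -0.09 e at the transition state of the 2-furyl member and C9 with a charge of -0.22 e. The 1,3-dioxolan-2-yl structure shows C7 with a charge of -0.12 e at the transition state of the 1,3-dioxolan-2-yl member and C9 with a charge of -0.24 e. The 4-pyridyl structure has C7 with a charge of -0.08 e at the transition state of the 4-pyridyl member and C9 with a charge of -0.21 e.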